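`CC(C)[C@@H:5](C)[C:6]#[N:8]`

You have two bonds to watch here, C5-N8 to form and C5-C6 to break, and this is the reaction that holds them: `CC(C)[C@@H:5](C)[C:6]#[N:8]>>CC(C)[C@@H:5](C)[N+:8]#[C-:6]`. In this step a carbon-nitrogen bond forms and a carbon-carbon bond breaks; the steps of its class, steps that start from one molecule, taken from two public data sets and computed anew, all share this pattern of bonds between the same elements. Membership goes by the changing bonds and by which of them share an atom, not by what else the molecule bears; the largest member has 10 non-hydrogen atoms.

What is the reactant? It is a nitrile, a saturated and branched carbon skeleton that ends in a cyano group. Which atoms react? There are three of them: C5, C6 and N8. Look at C5 to begin with. It is a stereocentre, and it bears four different things: a hydrogen, a methyl group, an isopropyl group and the cyano carbon C6. And C6? It has two neighbours, C5 and N8, and a triple bond joins it to N8. N8 stands at the end of the molecule, with C6 as its one neighbour. Neither C6 nor N8 bears a hydrogen, and neither bears a formal charge in the reactant. What do your two bonds share? Their common atom is C5, and their other ends, C6 and N8, are the two atoms of the cyano group. No atom enters or leaves, and reactant and product are isomers. What is new in the product? It is an isocyanide: in the drawing, N8 takes the place at the stereocentre C5 that C6 held, N8 now has two neighbours and a formal positive charge, and C6, now the terminal atom, has N8 as its one neighbour and bears a formal negative charge.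

B3LYP-D3(BJ)/def2-SVP for energies, geometries and harmonic frequencies alike, an ideal gas at 298.15 K and 1 atm; in this class one molecule passes through the saddle point, and barriers count from the minimum at the reactant end of the path. From electronic to Gibbs free energy a barrier adds three changes: zero-point energy, thermal enthalpy, and entropy times minus the temperature. In electronic energy the barrier is 62.1 kcal/mol, in free energy 60.0 kcal/mol: this step's correction comes to -2.1 kcal/mol. -0.1 kcal/mol is the entropy term by itself: translation and nearly all rotation of the single molecule carry through to the saddle point unchanged. -2.0 kcal/mol is the median correction over 250 of the class's steps, and -3.3 kcal/mol to -1.3 kcal/mol holds four in five of them; the step told here lies inside that range. The rule to carry over: electronic barrier less 2.0 kcal/mol gives the barrier in free energy, within 1.3 kcal/mol for at least four in five counted steps. 62.1 kcal/mol less 2.0 kcal/mol leaves 60.1 kcal/mol; computed: 60.0 kcal/mol; the gap, 0.1 kcal/mol, lies inside the margin.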